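Notes to self. Start at the reactant, `[O:4]=[C:9]([SiH3:5])c1ccc(F)cc1`: C9 is a carbonyl carbon with three neighbours, namely O4 through a double bond, Si5, and a ring carbon of a para-fluorophenyl group. Si5 bears three hydrogens, and its fourth bond goes to C9. O4 has C9 as its one neighbour. The fluorine stands on the ring carbon opposite the one holding C9. The whole step as drawn is `Fc1ccc([C:9](=[O:4])[SiH3:5])cc1>>Fc1ccc([C:9][O:4][SiH3:5])cc1`. The step drawn here, read from left to right, is a 1,2-shift of silicon from carbon to oxygen in an acylsilane. Each side is one neutral molecule with the same atoms: one reactant, one product, and no partner coming in. The product is `Fc1ccc([C:9][O:4][SiH3:5])cc1`. Its C9 has two neighbours, the ring carbon and O4, and carries no hydrogen, and with two single bonds drawn and no formal charge it is a carbene carbon. O4 bridges C9 and Si5 on this side. Si5-O4 is the new bond. Si5-C9 breaks. C9-O4 drops to a single bond. Si5 passes from C9 to O4, and its one bond to a heavier atom on the product side is the one to oxygen. A reaction energy is the difference between the reactant and the product, each at its lowest located minimum; both levels are run on one set of geometries, from B3LYP-D3(BJ)/def2-SVP; the energies are electronic, in the gas phase. This step's reaction energy reads 25.0 kcal/mol at M06-2X/def2-TZVP and 25.6 kcal/mol at ωB97M-V/def2-TZVP: the reaction energy shifts by +0.6 kcal/mol. In this class, with 105 steps counted, the median shift is +0.6 kcal/mol, with eight of ten between +0.3 kcal/mol and +0.8 kcal/mol; among those counted, this step lies inside that span. As to a further step of the class, the reaction energy at ωB97M-V/def2-TZVP is estimated as the one at M06-2X/def2-TZVP plus 0.6 kcal/mol, with a margin of 0.3 kcal/mol (how far the span above reaches from its median); that margin is on the change of level alone. Worked on this step, 25.0 kcal/mol plus 0.6 kcal/mol makes 25.6 kcal/mol: the value at ωB97M-V/def2-TZVP, to the tenth.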